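The bonds to make and break run between the named atoms of this reaction: `CC(=O)OC[C:1]1([Se@:5](C)=[O:7])CC[CH2:2]1>>CC(=O)OC[C:1]1=[CH:2]CC1.C[Se:5][OH:7]`. The step drawn here, read from left to right, is a selenoxide syn elimination. One bond has to form, O7-H2, and two have to break, C2-H2 and C1-Se5. The reactant `CC(=O)OC[C:1]1([Se@:5](C)=[O:7])CC[CH2:2]1` is built on a four-membered ring of carbon atoms. C1 is the ring carbon with no hydrogen on it: it bears an acetoxymethyl group and the selenium atom Se5. Se5 holds a methyl group and a doubly bonded oxygen, O7, and is a stereocentre as drawn. C2 is the ring neighbour of C1, a methylene carbon, and H2 is one of its two hydrogens. The four-membered ring of the organic product `CC(=O)OC[C:1]1=[CH:2]CC1` is a cyclobutene: C1-C2 rises to a double bond, C1 now bears the acetoxymethyl group as its only substituent, and C2 keeps one hydrogen. The second product is `C[Se:5][OH:7]`, in which Se5-O7 drops to a single bond, Se5 bears the methyl group and O7, and O7 bears the former H2. The geometries come from B3LYP-D3(BJ)/def2-SVP; the barriers, electronic energies in the gas phase, count from the reactant at its lowest located minimum. This step's barrier reads 20.1 kcal/mol at B3LYP-D3(BJ)/def2-SVP and 21.8 kcal/mol at B3LYP-D3(BJ)/def2-TZVP, a move by +1.7 kcal/mol. The moves of 151 steps computed alike in its class have the median +2.6 kcal/mol; eight of ten moves range from +1.6 kcal/mol to +3.2 kcal/mol: this step lies inside that span. For a next step computed alike expect the barrier at B3LYP-D3(BJ)/def2-TZVP within 1.0 kcal/mol of its barrier at B3LYP-D3(BJ)/def2-SVP plus the class's median: no fewer than eight of ten counted steps lay within the allowance. By themselves this step's two barriers differ by 1.7 kcal/mol; the sum with the median, 22.7 kcal/mol, is 0.9 kcal/mol off, within the allowance. This step is not among the 151 steps counted.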